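The groups around the reacting atoms can be read straight off the drawing: `n1cnc2c([c:8]1[Cl:9])[nH]c(=O)n2-c1cccc(C(=O)C)c1.C[NH:3]C>>C(c1cccc(-n2c(=O)[nH]c3[c:8](ncnc32)[NH+:3](C)C)c1)(C)=O.[Cl-:9]`. C8 carries Cl9 and belongs to a six-membered ring with two ring nitrogens, one of them bonded to C8. Its other ring neighbour is a fusion carbon, shared with a five-membered ring that holds a carbonyl group, and that carbon bears a ring nitrogen with a hydrogen on it. The second nitrogen of the five-membered ring carries a phenyl ring with an acetyl group. N3 of the dimethylamine carries two methyl groups and one hydrogen, and in the product it keeps that hydrogen and bears a positive charge. C8-N3 forms and C8-Cl9 breaks, giving chloride.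

The step is an attack by a neutral amine on a heteroaryl carbon that bears chlorine.

The forecaster reasoned that the attack of a neutral amine would separate charge, with positive charge on nitrogen and negative charge flowing onto chlorine. It expected a single step in which C8-N3 would be largely formed and C8-Cl9 substantially stretched. The forecaster thought that the hydrogen on the ring nitrogen and the hydrogen on N3 would help the departing chlorine and lower the cost. It judged that an ion-pair-like structure would remain costly to build. The forecaster expected C8-N3 at the saddle point to be somewhat longer than a finished bond to a ring carbon. It expected C8-Cl9 to be stretched well beyond its normal length.

What does the transition state look like? The optimised structure has 1.73 Å for C8-N3 and 1.88 Å for C8-Cl9 at the transition state. The forecast of 1.63 Å for C8-N3 turned out 0.10 Å too short. For the breaking bond, the guess of 2.25 Å for C8-Cl9 turned out 0.37 Å too long. Beside these the calculation sets C8-Cl9 at 1.73 Å at the reactant end of the path and C8-N3 at 1.47 Å at the path's end.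

GFN2-xTB gave both the charges and the Wiberg bond orders. The saddle point carries a bond order of 0.58 for C8-N3 at the transition state and a bond order of 0.80 for C8-Cl9. Which partner gives electrons? The dimethylamine has given up charge at the saddle point, and the substrate has taken up charge at the transition state.

How high is the barrier? The measure is gas-phase electronic energy, from the separate molecules, if nothing else is said.

The energies and structures were taken from a neural network potential named OrbMol v2.

The calculation arrives at a barrier of 17.4 kcal/mol. The blind forecast of 26.0 kcal/mol for the barrier proved 8.6 kcal/mol too high. The path was traced from one starting conformer. The potential stands in for ωB97M-V in def2-TZVPD. The energy of the saddle point was lowered by three tenths of a kcal/mol, a correction fitted to DFT on related steps.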